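The forecaster could see the structures, the bonds that change, the level of theory and the medium, and no number of the calculation. The reaction as drawn is `Fc1ccccc1[C:9]#[N+:8][S-:3].C[Se][CH:6]=[CH2:4]>>C[Se][C@@H:6]1[S:3][N:8]=[C:9](c2ccccc2F)[CH2:4]1`. As drawn, from left to right, this step is a 1,3-dipolar cycloaddition of a nitrile sulfide to an alkene. Partner A is `Fc1ccccc1[C:9]#[N+:8][S-:3]`, which bears S3, N8 and C9, and partner B is `[CH2:4]=[CH:6][Se]C`, which bears C4 and C6. In partner A, C9 carries the fluorophenyl ring and S3 is the terminal atom, bound to N8. In partner B the methylselanyl group stands on C6, and C4 is the methylene end of the alkene. The two bonds that form are C9-C4 and S3-C6, while C4-C6 drops to a single bond and C9-N8 drops from a triple to a double bond. The product holds a five-membered ring of one sulfur, one nitrogen and three carbons.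

The forecaster reasoned that S3 would act as the nucleophilic end of the dipole and C9 as its electrophilic end. It reasoned that the selenium on C6 would donate a lone pair into the alkene and make C4 the nucleophilic end of that unit. The forecaster expected C4 to reach toward C9 and expected a well-advanced C9-C4 contact at the saddle point. S3-C6 should stay long there because of the larger radius of sulfur and the weak character expected of that bond. The forecaster judged the dipole to be a high-energy species prone to fragmenting, and it expected an early transition state. It expected the selenium group to lower the barrier. It assumed that the entropic cost would be largely paid once the complex of the two partners had formed. The forecaster concluded with a single figure for the barrier above that complex.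

What remains is the climb itself. Barriers are counted from the complex of the two partners; unless something else is named they are given in free energy (harmonic, 1 M), in the gas phase, at ωB97M-V/def2-TZVP//B3LYP-D3(BJ)/def2-SVP. In the calculation the path has a single stage. The first figure is a 3.9 kcal/mol barrier in electronic energy above the separated molecules at B3LYP-D3(BJ)/def2-SVP in the gas phase. The next figure is an 18.4 kcal/mol barrier in free energy (harmonic, 1 M) above the complex of the two partners at ωB97M-V/def2-TZVP//B3LYP-D3(BJ)/def2-SVP in the gas phase. The blind forecast of 17.0 kcal/mol for the barrier in free energy (harmonic, 1 M) above the complex of the two partners at ωB97M-V/def2-TZVP//B3LYP-D3(BJ)/def2-SVP in the gas phase lies 1.4 kcal/mol under the calculated value and counts as a hit. The step as a whole comes to a reaction energy of -37.0 kcal/mol in free energy (harmonic, 1 M) between the minima at the two ends of the path at ωB97M-V/def2-TZVP//B3LYP-D3(BJ)/def2-SVP in the gas phase.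

The geometry of the saddle point comes next. The optimised structure has C9-C4 at 2.19 Å at the transition state, against C9-C4 at 1.53 Å at the product end of the path. The blind forecast of 2.20 Å for C9-C4 at the transition state is 0.01 Å longer than the calculated value and counts as a hit. Across the sulfur-carbon contact the same structure shows S3-C6 at 2.92 Å, against S3-C6 at 1.85 Å at the product end of the path. The blind forecast of 2.70 Å for S3-C6 at the transition state is 0.22 Å shorter than the calculated value.

The frontier orbitals of the two partners are the next matter. Partner A has the HOMO of partner A at -5.8 eV at B3LYP-D3(BJ)/def2-SVP and the LUMO of partner A at -2.1 eV at B3LYP-D3(BJ)/def2-SVP. Partner B has the HOMO of partner B at -5.7 eV at B3LYP-D3(BJ)/def2-SVP and the LUMO of partner B at -0.1 eV at B3LYP-D3(BJ)/def2-SVP. The gap from the HOMO of partner A to the LUMO of partner B at B3LYP-D3(BJ)/def2-SVP, 5.8 eV, is larger than the gap from the HOMO of partner B to the LUMO of partner A at B3LYP-D3(BJ)/def2-SVP, 3.6 eV. Charges are IAO charges and bond orders are Wiberg bond orders in the IAO basis, at B3LYP-D3(BJ)/def2-SVP. Between the two molecules, partner B has given up 0.04 e of charge at the transition state, and partner A has taken up 0.04 e of charge at the transition state. Reaching the saddle point costs each partner energy, and the electronic distortion energy of partner A at B3LYP-D3(BJ)/def2-SVP in the gas phase, 14.0 kcal/mol, is larger than that of partner B, 5.8 kcal/mol. Against this cost stands an electronic interaction energy of -16.0 kcal/mol between the two distorted partners at the transition state at B3LYP-D3(BJ)/def2-SVP in the gas phase.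

The bonds themselves tell how far the step has come. Of the bonds already present, the saddle point has a C9-N8 bond order of 2.10 at the transition state and a C4-C6 bond order of 1.62. Of the new ones, C9-C4 has made 32% of its change in bond order, and S3-C6 has made 21% of its change in bond order. On average the two forming bonds stand at 27% of their change in bond order. The blind forecast that the transition state would be early holds: the saddle point is early.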